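The bonds to be made and broken can be read off the labels: `C=[N:8][CH2:1][C@H:4](N)[O:6]C>>C=[N:8][C@H:4](N)[CH2:1][O:6]C`. A carbon-nitrogen bond forms, a carbon-oxygen bond forms, a carbon-nitrogen bond breaks and a carbon-oxygen bond breaks: this step and the other members of its class, steps that start from one molecule, taken from two public data sets and computed anew, share this pattern of bonds. The sorting looks at the changing bonds and at which of them share an atom, at nothing beyond in the molecule; the members hold up to 10 non-hydrogen atoms.

C4-N8 forms and C1-O6 forms, while C4-O6 breaks and C1-N8 breaks. The reactant is an open chain. N8 carries a methylene end through a double bond and has a single bond to C1, a carbon with two hydrogens. C1 is bonded to C4, a stereocentre as drawn. C4 bears one hydrogen, an amino group and O6. O6 carries a methyl group, and with it forms a methoxy group on C4. The reactant therefore has two different heteroatoms on C4, the amino nitrogen and O6, and its imine nitrogen N8 on the neighbouring carbon C1. At the saddle point the reacting atoms C1, C4, N8 and O6 form a ring of four atoms. In the product, the new bonds put N8 on C4 and O6 on C1. C4 now bears two nitrogens, N8 and the amino nitrogen, beside its hydrogen and C1, and C1 now bears the methoxy oxygen.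

Barriers from the minimum at the reactant end of the path, in electronic energy, in the gas phase, on geometries optimised at B3LYP-D3(BJ)/def2-SVP. This step's barrier is 83.0 kcal/mol at B3LYP/def2-SVP and 82.5 kcal/mol at B3LYP-D3(BJ)/def2-SVP: it moves by -0.5 kcal/mol. The 107 steps of its class computed alike show -0.2 kcal/mol in the median for that change, eight of ten between -0.8 kcal/mol and +0.3 kcal/mol: this step lies inside that span. The class's median move is small, -0.2 kcal/mol, so it is the allowance that counts; the barrier at B3LYP-D3(BJ)/def2-SVP of a next step computed alike is estimated by its barrier at B3LYP/def2-SVP with the class's median added, give or take 0.6 kcal/mol: the sum lay that near in eight of ten or more of the steps counted. Left as it stands, this step's 83.0 kcal/mol at B3LYP/def2-SVP lies 0.5 kcal/mol from its barrier at B3LYP-D3(BJ)/def2-SVP; the class's median added gives a sum of 82.8 kcal/mol, 0.3 kcal/mol away: within the allowance. This step is one of the 107 steps counted.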